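Notes to self. Start at the reactant end of the path, where every bond is as drawn on the left of the scheme: `N#C[C:8]#[N+:3][N-:7]c1ccccc1.FC(F)(F)[N:5]=[CH2:1]>>N#C[C:8]1=[N:3][N:7](c2ccccc2)[CH2:1][N:5]1C(F)(F)F`.

The left side holds two molecules. The one with the phenyl ring is an open chain: C8 carries the cyano group and is triply bonded to N3, N3 is singly bonded to N7, and N7 carries the phenyl ring. Formal charges sit there as plus on N3 and minus on N7. In the other molecule, N5 carries the trifluoromethyl group and is doubly bonded to C1, a methylene end.

As drawn, from left to right, this step is a 1,3-dipolar cycloaddition of a nitrile imine to an imine.

Now read across the arrow, atom by atom. Two bonds form, C8-N5 and N7-C1, so a five-membered ring closes through C8, N3, N7, C1 and N5. On the left C8 has two neighbours, the cyano carbon and N3; on the right N5 joins them. N7 has N3 and the phenyl carbon on the left; on the right C1 joins them. The methylene end therefore lands on the nitrogen with the phenyl ring, and the nitrogen with the trifluoromethyl group lands on the carbon with the cyano group. In the drawn product C8 is doubly bonded to N3, N5-C1 drops to a single bond, and no formal charges remain.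

One convention for all the numbers below: energies are given in electronic energy at B3LYP-D3(BJ)/def2-SVP in the gas phase, unless something else is named, and a barrier is counted from the complex of the two partners. For bond talk, the bond orders are of Wiberg's kind, in the IAO basis.

Where does the transition state lie?
The transition state lies at 36% of the stretch of the path in which the bonds change.

How far have the two forming bonds come there?
The two forming bonds have made 23% of their change in bond order at the transition state, on average: by that measure (under 40% early, over 60% late) it is early; where it lies on the way, in per cent of the stretch, is another measure.

Look at C8-N5 and N7-C1 at that point: 36% into the stretch of the path in which the bonds change, the electronic energy at B3LYP-D3(BJ)/def2-SVP in the gas phase stands at 8.1 kcal/mol above the complex of the two partners; C8-N5 is 2.22 Å long (bond order 0.22), N7-C1 is 2.29 Å long (0.23).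

How high is the barrier?
The path has a barrier of 8.1 kcal/mol in electronic energy above the complex of the two partners at B3LYP-D3(BJ)/def2-SVP in the gas phase. Right beside it stands a barrier of 9.0 kcal/mol in electronic energy above the complex of the two partners at ωB97M-V/def2-TZVP//B3LYP-D3(BJ)/def2-SVP in the gas phase.

The path has a single stage.

Now the same pair, C8-N5 and N7-C1, at the next point worth a look: 76% into the stretch of the path in which the bonds change, the electronic energy at B3LYP-D3(BJ)/def2-SVP in the gas phase stands at 18.6 kcal/mol below the complex of the two partners; C8-N5 is 1.56 Å long (bond order 0.88), N7-C1 is 1.88 Å long (0.69).

Note: the point at 76% of that stretch is not the path's end: its energy stands 31.1 kcal/mol above the minimum at the product end of the path. The whole step comes out with a reaction energy of -49.7 kcal/mol in electronic energy between the minima at the two ends of the path at B3LYP-D3(BJ)/def2-SVP in the gas phase.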